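`C[C:9]#[N+:5][N-:8]c1ccccc1.CO[C:1]#[C:6]C`

Two bonds have to be made, C9-C6 and N8-C1, and the reaction that makes them is `C[C:9]#[N+:5][N-:8]c1ccccc1.CO[C:1]#[C:6]C>>CO[c:1]1[n:8](-c2ccccc2)[n:5][c:9](C)[c:6]1C`. As drawn, from left to right, this step is a 1,3-dipolar cycloaddition of a nitrile imine to an alkyne. The nitrile imine is a chain of three atoms, C9, N5 and N8. C9 carries a methyl group and is joined by a triple bond to N5, which carries the formal positive charge. N5 is singly bonded to N8, which carries the formal negative charge and a phenyl group. The alkyne has two carbons, C1 and C6, joined by a triple bond. C1 carries a methoxy group through its oxygen, and C6 carries a methyl group. The alkyne's two ends differ, and the pairing as drawn joins the methoxy end to N8 and the methyl end to C9. No bond has to break outright, though C9-N5 and C6-C1 are both triple as drawn in the reactants. The new ring is five-membered, made of C1, N8, N5, C9 and C6, and carries no formal charge. In it N8 bears the phenyl group, C1 the methoxy group, and C6 and C9 a methyl group each. Both barriers are electronic energies in the gas phase, counted from the complex of the two partners, on geometries from B3LYP-D3(BJ)/def2-SVP. -2.6 kcal/mol: by so much this step's barrier moves from M06-2X/def2-TZVP, 17.1 kcal/mol, to ωB97M-V/def2-TZVP, 14.5 kcal/mol. The moves of 121 steps computed alike in its class have the median -1.3 kcal/mol; eight of ten are found in the span from -1.9 kcal/mol to -0.9 kcal/mol: this step lies under the lower end of that span. An estimate for a next step of the class computed alike: its barrier at M06-2X/def2-TZVP and the class's median on top, 0.6 kcal/mol either way, for the barrier at ωB97M-V/def2-TZVP; eight of ten or more of the counted steps bear that out. With no median added, this step's two barriers, 17.1 kcal/mol and 14.5 kcal/mol, are 2.6 kcal/mol apart; the sum comes to 15.8 kcal/mol with the median, 1.3 kcal/mol away: outside the allowance. This step is itself among the 121 steps counted.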